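Here is the reaction I am stuck on, `[CH:5]#[N+:9][NH-:8].COC(=O)[CH:1]=[CH2:4]>>COC(=O)[C@@H:1]1[NH:8][N:9]=[CH:5][CH2:4]1`: what has to happen to its bonds, and how high is the barrier?

Two bonds have to be made, C5-C4 and N8-C1, and nothing has to be broken outright. To see how that comes about, take the two molecules on the left in turn. The smaller one is a chain of three heavy atoms. C5 stands at one end, carries one hydrogen and is triple-bonded to N9. N9 sits in the middle and bears the formal positive charge. N8 stands at the other end, carries one hydrogen and bears the formal negative charge. The other molecule is an alkene with a double bond between C1 and C4. C1 carries the methyl ester group and one hydrogen, and C4 is the methylene end.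

Now join the ends. C5 bonds to C4, the methylene end, and N8 bonds to C1, the carbon with the ester group. The chain is then tied to the alkene at both of its ends, so a ring closes. Walk round the product to count it: C1, N8, N9, C5, C4 and back to C1, which makes five ring atoms. The ester group stays on C1, outside the ring.

What becomes of the old multiple bonds? C5-N9 is triple on the left and double in the product, and C4-C1 drops to a single bond. N9-N8 is drawn single on both sides. The formal charges on N9 and N8 are gone, as the product is drawn neutral, and C1 is now a stereocentre. Both new bonds form in the same step. At its saddle point the reacting atoms form a ring of five atoms, and the ester carbonyl group is s-cis to the C4-C1 double bond.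

So how high is that pass?

Energies are electronic, at B3LYP-D3(BJ)/def2-SVP; the barrier is counted from the complex of the two partners; each number in a solvent rests on single points at the gas-phase geometries and is set against the gas phase; 0.5 kcal/mol or less counts as about the same.

For this step the calculation gives a barrier of 6.7 kcal/mol in the gas phase.

In acetonitrile the conductor-like model lowers the barrier by 1.8 kcal/mol and SMD lowers it by 2.6 kcal/mol.

In toluene the conductor-like model lowers the barrier by 0.9 kcal/mol and SMD lowers it by 1.8 kcal/mol.

Of the two solvents in the conductor-like model, acetonitrile gives the lower barrier, by 0.9 kcal/mol.

Charges are IAO charges.

The labelled atoms are C5, N9 and N8 of the chain and C1 and C4 of the alkene: C5-C4 and N8-C1 are the bonds that form, C5-N9 goes from triple to double, and C4-C1 drops to a single bond.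

The labelled atoms bear 0.18 e less charge, whatever its sign, at the transition state than at the reactant end of the path.

Take 100 steps computed alike whose labelled atoms bear over 0.10 e less charge, signs aside, at the transition state: acetonitrile in the conductor-like model lowers the barrier in 31 of them, leaves it about the same in 36 and raises it in 33; this step is among the 31 with the lower barrier; in SMD acetonitrile lowers this step's barrier.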